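`C[CH2:6][N:8]=[CH2:9]`

Note to self, reacting atoms as drawn: C6 is the methylene carbon of an ethyl group, and it carries a methyl group, H6 and one further hydrogen, with a single bond to N8. C9 is the methylene end of the imine, carrying H9 and one further hydrogen, with a double bond to N8. The reaction as drawn: `C[CH2:6][N:8]=[CH2:9]>>C[CH:6]=[N+:8]=[CH-:9].[H][H]`. A class here gathers steps in which the same bonds change; in this step a hydrogen-hydrogen bond forms, two carbon-hydrogen bonds break and a carbon-nitrogen single bond becomes a double bond; its fellow members are steps that start from one molecule, from two public data sets, recomputed here. The class takes in which changing bonds share an atom and leaves out all else in a structure; in size the members go up to 7 non-hydrogen atoms.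

The reactant is one neutral molecule, an imine whose nitrogen N8 bears the ethyl group, and it holds no ring. C6 and C9 are both bonded to N8, so the two hydrogens that react sit on carbons on either side of that nitrogen. C6-H6 breaks. C9-H9 breaks as well. H9-H6 forms, and this new bond makes a separate hydrogen molecule, which is one of the two products. C6-N8 rises to a double bond. In the other product, N8 has a double bond to each of its two carbons and bears a formal positive charge. C9 now bears one hydrogen and a formal negative charge, while C6 bears the methyl group and one hydrogen.

B3LYP-D3(BJ)/def2-SVP, gas phase, for energies, geometries and harmonic frequencies alike; in this class one molecule passes through the saddle point, and both barriers count from the minimum at the reactant end of the path. At absolute zero the vibrations still hold energy, the zero-point energy; its change up to the saddle point corrects the electronic barrier. In electronic energy the barrier is 71.3 kcal/mol, with zero-point energy 65.4 kcal/mol: this step's correction comes to -5.9 kcal/mol. Counted over 40 of the class's steps, the correction has a median of -6.0 kcal/mol; the middle four fifths reach from -6.4 kcal/mol to -5.3 kcal/mol; the step told here lies inside that range. An estimate for a further step of the class: its electronic barrier with 6.0 kcal/mol taken off, give or take 0.7 kcal/mol; at least four counted steps in five bear that out. Applied here the rule yields 65.3 kcal/mol, the calculation 65.4 kcal/mol; that leaves 0.1 kcal/mol, which is inside the margin.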